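`c1csc([C:9]#[N+:4][O-:3])c1.CS[CH:7]=[CH2:2]`

Two bonds have to be made, C9-C7 and O3-C2, in the step we have on the board: `c1csc([C:9]#[N+:4][O-:3])c1.CS[CH:7]=[CH2:2]>>CS[C@@H:7]1[C:9](c2cccs2)=[N:4][O:3][CH2:2]1`. The step drawn here, read from left to right, is a 1,3-dipolar cycloaddition of a nitrile oxide to an alkene. None of the drawn links between these atoms is lost outright: C7-C2 drops to a single bond, and C9-N4 goes from a triple to a double bond as drawn.

Let us read the two molecules slowly. In `[O-:3][N+:4]#[C:9]c1cccs1` the thiophene ring stands on C9, N4 lies between C9 and O3, N4 bears the positive formal charge and O3 the negative one. In `[CH2:2]=[CH:7]SC` the methylthio group stands on C7, and C2 is the methylene end. Now count neighbours. C9 has two at the start, the thiophene carbon and N4, and it has three in the drawing on the right, with C7 as the new one. O3 has one neighbour at the start and two on the right, with C2 as the new one. C7 is joined to C9 and C2 to O3, so a ring closes. The product `CS[C@H:7]1[CH2:2][O:3][N:4]=[C:9]1c1cccs1` holds a five-membered ring with one oxygen and one nitrogen in it. Walking round that ring we meet C7, C9, N4, O3 and C2, and then C7 again. The thiophene ring stays on C9, and the methylthio group stays on C7.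

Now we walk along the path, and we need our terms on the board. What follows is electronic energy at B3LYP-D3(BJ)/def2-SVP in the gas phase, with each barrier counted from the complex of the two partners, wherever nothing else is named. By bond order is meant the Wiberg bond order in the IAO basis, by charge the IAO charge.

We keep our eyes on two pairs of atoms, C9 with C7 and O3 with C2, starting from the reactant end. For these pairs, the point at 26% of the stretch of the path in which the bonds change has an electronic energy at B3LYP-D3(BJ)/def2-SVP in the gas phase of 18.1 kcal/mol above the complex of the two partners, with 2.32 Å for C9-C7 (bond order 0.19), 2.32 Å for O3-C2 (0.17).

Where does the transition state lie? 37% of the stretch of the path in which the bonds change lies before the transition state. How high is the barrier there? The calculation gives a barrier that comes to 19.3 kcal/mol above the complex of the two partners, in electronic energy at B3LYP-D3(BJ)/def2-SVP in the gas phase. Right beside it stands a barrier that comes to 21.5 kcal/mol above the complex of the two partners, in electronic energy at ωB97M-V/def2-TZVP//B3LYP-D3(BJ)/def2-SVP in the gas phase. How early or late is this transition state? Early or late is judged here by the bond orders: on average the two forming bonds have come 30% of their way at the transition state (early under 40%, late over 60%), which makes it early; the place on the way, in per cent of the stretch, is a second measure. The path runs in one stage.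

Past the barrier we go back to the same two pairs, C9 with C7 and O3 with C2. For them, the point at 96% of the stretch of the path in which the bonds change has an electronic energy at B3LYP-D3(BJ)/def2-SVP in the gas phase of 20.3 kcal/mol below the complex of the two partners, with 1.60 Å for C9-C7 (bond order 0.94), 1.63 Å for O3-C2 (0.85). The path goes on beyond the point at 96% of that stretch: the energy there is still 14.3 kcal/mol above the minimum at the product end of the path. The step as a whole carries a reaction energy of -34.6 kcal/mol between the minima at the two ends of the path, in electronic energy at B3LYP-D3(BJ)/def2-SVP in the gas phase. B3LYP-D3(BJ)/def2-SVP puts this step's reaction energy too high: on the same geometries ωB97M-V/def2-TZVP gives -43.5 kcal/mol.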